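`[CH:8]#[N+:1][S-:2].c1coc([CH:4]=[O:3])n1`

Let us look at the single change: the group on C8. The hydrogen member carries a hydrogen atom there, the difluoromethyl member carries a difluoromethyl group, and every other atom in the two reactions is identical. We draw the hydrogen member as `[CH:8]#[N+:1][S-:2].c1coc([CH:4]=[O:3])n1>>c1coc([C@@H:4]2[S:2][N:1]=[CH:8][O:3]2)n1` and, beside it, the difluoromethyl member as `FC(F)[C:8]#[N+:1][S-:2].c1coc([CH:4]=[O:3])n1>>FC(F)[C:8]1=[N:1][S:2][C@H:4](c2ncco2)[O:3]1`.

Let us read the drawing slowly. On the left, C8 is bonded to N1 and N1 to S2, and the other molecule, `[O:3]=[CH:4]c1ncco1`, brings the aldehyde carbon C4 with its oxygen O3. Two bonds form, C8-O3 and S2-C4, while C8-N1 drops from a triple to a double bond and O3-C4 drops to a single bond. The product holds a new five-membered ring beside the one that the aldehyde brought. So the varied group stands directly on C8, an atom that gains a bond, and two bonds away from S2, the atom at the other new bond.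

What does that group do to the barrier? Does its effect stay at C8-O3, the bond formed on its own atom, or does it reach S2-C4 as well? And where does the step end for each member?

We write one convention on the board: unless the sentence names something else, read every energy as electronic energy at ωB97M-V/def2-TZVP on geometries from B3LYP-D3(BJ)/def2-SVP in the gas phase and every barrier as measured from the separated molecules. Turning to the barrier, from the hydrogen member to the difluoromethyl member the barrier in electronic energy above the separated molecules at ωB97M-V/def2-TZVP//B3LYP-D3(BJ)/def2-SVP in the gas phase goes down by 2.5 kcal/mol, from 4.5 kcal/mol to 2.0 kcal/mol.

Now we stand at each transition state in turn, and we fix one convention for the bonds and atoms there: by bond order is meant the Wiberg bond order in the IAO basis, by charge the IAO charge, at B3LYP-D3(BJ)/def2-SVP. We begin at C8-O3, the bond on the changed atom, and then set S2-C4 beside it. How do these two new bonds stand against each other in each member? In the calculation, S2-C4 and C8-O3 are about equally far along at the transition state of the hydrogen member, and S2-C4 and C8-O3 are about equally far along at the transition state of the difluoromethyl member. The transition state is early in both members. And across the pair, bond by bond? The two members are about the same in the share of its change in bond order that C8-O3 has made, the share of its change in bond order that S2-C4 has made, the charge on O3 and the charge on C4, all at the transition state.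

That leaves the atoms at the ends of the new bonds. We go to C8, the atom carrying the change. The charge on C8 at the transition state of the hydrogen member, 0.08 e, is more negative than that at the transition state of the difluoromethyl member, 0.19 e. Then we walk along to S2. The charge on S2 at the transition state of the hydrogen member, 0.00 e, is more negative than that at the transition state of the difluoromethyl member, 0.03 e.

Where does each member end, once the ring has closed and the product has relaxed? The reaction energy in electronic energy between the separate, relaxed molecules of the two sides at ωB97M-V/def2-TZVP//B3LYP-D3(BJ)/def2-SVP in the gas phase for the hydrogen member, -41.9 kcal/mol, is higher than that for the difluoromethyl member, -46.1 kcal/mol.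

One further pair of barriers goes on the board beside the first. The barrier in electronic energy above the separated molecules at B3LYP-D3(BJ)/def2-SVP in the gas phase for the hydrogen member, 1.4 kcal/mol, is higher than that for the difluoromethyl member, -0.9 kcal/mol.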